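`[Pd+:2]([c:1]1ccccc1Cn1c(O)nc2c(N)nc(NCCCC)nc21)(<-[P:3](C(C)C)(C(C)C)C(C)C)<-[OH:5][B-:4](O)(O)[c:6]1ccc(F)cc1`

On both sides of the step the aryl ring at C1 stays on palladium, and a methylene on the neighbouring ring carbon leads to a nitrogen of a purine core that carries a hydroxyl, an amino group and a butylamino chain. The isopropyl groups on phosphorus also come through with their connections unchanged. The drawing sets the two forms side by side: `[Pd+:2]([c:1]1ccccc1Cn1c(O)nc2c(N)nc(NCCCC)nc21)(<-[P:3](C(C)C)(C(C)C)C(C)C)<-[OH:5][B-:4](O)(O)[c:6]1ccc(F)cc1>>[Pd:2]([c:1]1ccccc1Cn1c(O)nc2c(N)nc(NCCCC)nc21)(<-[P:3](C(C)C)(C(C)C)C(C)C)([c:6]1ccc(F)cc1)<-[OH:5][B:4](O)O`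

What happens here is the transmetalation of an aryl boronate to palladium. Pd2 carries triisopropylphosphine through P3. In the start, Pd2 also holds O5, a hydroxyl oxygen that bridges to B4, with the positive charge on palladium and the negative charge on boron. Boron there holds O5, two other hydroxyls and C6 of a fluorophenyl ring, with fluorine across the ring from C6. The fluorophenyl ring is the group that moves: Pd2-C6 forms and C6-B4 breaks. In the end form both charges are gone, and boron, now carrying only oxygens, remains attached to Pd2 through O5.

The drawing leaves the path open. How far has the ring reached palladium when boron begins to let go? Does the bridge through O5 hold along the way? How do the groups on Pd2 arrange themselves, and what does the phosphine do as the ring arrives? How much energy does the passage cost?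

In the first minimum Pd2-C6 is 2.48 Å, at the transition state 2.13 Å, in the second minimum 2.05 Å. C6-B4 goes from 1.65 Å in the first minimum to 1.99 Å at the transition state. B4-O5 goes from 1.53 Å in the first minimum to 1.49 Å at the transition state and to 1.39 Å in the second minimum. In the first minimum Pd2-O5 is 2.13 Å, at the transition state 2.17 Å. At the transition state the four atoms on Pd2 pair off, C6 across from P3 and O5 across from C1. At the transition state the angle P3-Pd2-C6 is 174°, in the second minimum 179°. In the first minimum Pd2-P3 is 2.27 Å, at the transition state 2.34 Å, in the second minimum 2.41 Å.

Barriers are gas-phase electronic energies above the starting form. Behind the numbers is a neural network potential, OrbMol v2, built to match ωB97M-V/def2-TZVPD; only one starting conformer was followed. The path climbs to a saddle point 10.2 kcal/mol above the start. The second minimum sits 9.4 kcal/mol below the first, and the end form faces a return barrier of 19.6 kcal/mol. How the boronate binds, and what follows this step, was not computed.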